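The forecaster could see the structures, the bonds that change, the level and the medium. It could see no number of the calculation. I start from the same place. Here is the step as drawn: `C1CC1[N+:3](=[CH2:4])[O-:2].CC[C:7](C)=[CH2:5]>>CC[C@@:7]1(C)[CH2:4][N:3](C2CC2)[O:2][CH2:5]1`.

The step drawn here, read from left to right, is a 1,3-dipolar cycloaddition of a nitrone to an alkene. Partner A is `[CH2:4]=[N+:3]([O-:2])C1CC1`, which bears O2, N3 and C4, and partner B is `[CH2:5]=[C:7](C)CC`, which bears C5 and C7.

I read the drawing before anything else. In partner A, N3 sits between O2 and C4, and N3 also carries a cyclopropyl ring. In partner B, C5 is a bare methylene end. C7 carries a methyl group and an ethyl group. C4-C7 forms. O2-C5 forms. C4-N3 drops to a single bond. C7-C5 drops to a single bond. The product ring holds C4, N3, O2, C5 and C7, five atoms. C7 ends up with four carbon neighbours.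

Now the forecast. The forecaster reasoned that C7 would become a quaternary carbon, and that this should hold the C4-C7 contact back. It reasoned that the frontier orbitals of an alkene with only alkyl groups should pair poorly with those of the nitrone. The forecaster expected the occupied orbital of the nitrone to feed the empty orbital of the alkene. It expected the larger lobe of that empty orbital to sit on C5, which is probably mistaken, since alkyl groups tend to put that lobe on the carbon that bears them, here C7. The forecaster concluded that O2-C5 should be the short contact at the saddle point, and that C4-C7 should stay clearly longer. It reasoned that an unactivated alkene and a new quaternary carbon should push the barrier above that of an activated partner. The forecaster pictured bond formation about midway, and it judged the saddle point central.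

I go to the geometry now. I take the carbon-carbon contact to begin with. The optimised saddle point has a C4-C7 distance of 2.11 Å at the transition state. The forecast of 2.35 Å for C4-C7 proved 0.24 Å too long. I turn to the oxygen end of the dipole. In the calculation the saddle point shows an O2-C5 distance of 2.12 Å. The forecast of 2.05 Å for O2-C5 proved 0.07 Å too short, which counts as a hit. The path ends with a C4-C7 distance of 1.56 Å at the product end of the path and an O2-C5 distance of 1.44 Å.

How far have the bonds come at the saddle point? The bond orders are of Wiberg's kind, in the IAO basis and the charges are IAO charges, at B3LYP-D3(BJ)/def2-SVP. I read C4-C7 with a bond order of 0.43 at the transition state and O2-C5 with a bond order of 0.37. The remaining ring bonds stand at C4-N3 with a bond order of 1.33, C7-C5 with a bond order of 1.46 and N3-O2 with a bond order of 1.21. C4-C7 has made 45% of its change in bond order, and O2-C5 has made 39% of its change in bond order. On average the two forming bonds stand at 42% of their change in bond order. The computed path assigns the step a synchronicity of 0.93 at the transition state. On the look of the saddle point, the blind forecast that the transition state would be central holds: the saddle point is central. Along the path the bonds change in one stage.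

Now the electrons. Which way does charge go? Partner A has taken up 0.03 e of charge at the transition state, and partner B has given up 0.03 e of charge at the transition state. The frontier orbitals come next. The gap from the HOMO of partner B to the LUMO of partner A at B3LYP-D3(BJ)/def2-SVP, 6.0 eV, is smaller than the gap from the HOMO of partner A to the LUMO of partner B at B3LYP-D3(BJ)/def2-SVP, 6.6 eV. At this level the forecaster's guess on the pairing, with the nitrone feeding the alkene, does not hold: the gaps favour the reverse.

Energy is my last question. Unless the sentence names something else, read every energy as electronic energy at ωB97M-V/def2-TZVP on geometries from B3LYP-D3(BJ)/def2-SVP in the gas phase and every barrier as measured from the complex of the two partners. I begin with the two ends of the path. The step comes with a reaction energy of -23.2 kcal/mol in electronic energy between the minima at the two ends of the path at ωB97M-V/def2-TZVP//B3LYP-D3(BJ)/def2-SVP in the gas phase. I then split a climb into its parts. The 15.6 kcal/mol of electronic energy to distort partner A, the 12.5 kcal/mol of electronic energy to distort partner B and the electronic interaction energy of -15.8 kcal/mol between them add up to the barrier of 12.3 kcal/mol in electronic energy above the separated molecules at B3LYP-D3(BJ)/def2-SVP in the gas phase. The electronic distortion energy of partner B at B3LYP-D3(BJ)/def2-SVP in the gas phase, 12.5 kcal/mol, is smaller than that of partner A, 15.6 kcal/mol. I come to the barrier. The calculation gives a barrier that comes to 21.4 kcal/mol in electronic energy above the complex of the two partners at ωB97M-V/def2-TZVP//B3LYP-D3(BJ)/def2-SVP in the gas phase. The blind forecast of 16.0 kcal/mol for the barrier in electronic energy above the complex of the two partners at ωB97M-V/def2-TZVP//B3LYP-D3(BJ)/def2-SVP in the gas phase proved 5.4 kcal/mol too low.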